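How high is the barrier for `COC(=O)c1ccc([C:8]2=[C:6](Cl)[CH2:4][C:5](=[O:9])[CH2:3]2)cc1>>COC(=O)c1ccc([C:8]([C:6](Cl)=[CH2:4])=[CH2:3])cc1.[C-:5]#[O+:9]`, and what does its transition state look like?

On seeing these structures, the forecaster thought that losing carbon monoxide from this ring would be hard. As drawn, from left to right, this step is a cheletropic loss of carbon monoxide from a cyclic ketone to a diene. Let us walk round the ring, reading only what is drawn. The ring has five atoms. C5 is the carbonyl carbon, double-bonded to O9 and joined to the two methylene carbons C3 and C4. C3 is bonded to C8, which carries the aryl ring with its ester group, and C4 is bonded to C6, which carries the chlorine. C8 and C6 share the ring double bond. Two bonds break, C4-C5 and C3-C5, and C5 departs with O9 as `[C-]#[O+]`. The other product is the diene `[CH2:4]=[C:6](Cl)[C:8](=[CH2:3])c1ccc(C(=O)OC)cc1`, in which C6-C8 drops to a single bond while C4-C6 and C8-C3 each rise to a double bond.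

Now keep your eye on what someone holding only these drawings could argue. The forecaster reasoned that the diene would be only modestly stabilized. It expected the aryl ring on C8 and the chlorine on C6 to help a little, because both should extend the conjugation of the forming diene. It expected the barrier to sit somewhat below that of the bare ring. The forecaster reasoned that both breaking bonds would stretch well beyond a normal single bond, because C5 would have to move off substantially before the diene and the lone pair of carbon monoxide could develop. The forecaster thought that the two bonds would not need to be equal. It reasoned that C3-C5 should break slightly ahead of C4-C5 because the conjugation of the aryl-bearing C8 should support the new methylene end at C3. The forecaster concluded that the transition state would be central, since both bonds should be partly broken by then and the step should cost energy.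

With those expectations on the table, we can open the calculation. Start with your first question, the height of the climb, and with one convention: unless something else is named, an energy here is an electronic energy at ωB97M-V/def2-TZVP on geometries from B3LYP-D3(BJ)/def2-SVP in the gas phase, and a barrier is counted from the minimum at the reactant end of the path. The climb from the ring ketone comes out as a 58.0 kcal/mol barrier in electronic energy above the minimum at the reactant end of the path at ωB97M-V/def2-TZVP//B3LYP-D3(BJ)/def2-SVP in the gas phase. The blind forecast of 47.0 kcal/mol for the barrier in electronic energy above the minimum at the reactant end of the path at ωB97M-V/def2-TZVP//B3LYP-D3(BJ)/def2-SVP in the gas phase lies 11.0 kcal/mol under the calculated value. For the step as a whole, the calculation arrives at a reaction energy in electronic energy between the minima at the two ends of the path at ωB97M-V/def2-TZVP//B3LYP-D3(BJ)/def2-SVP in the gas phase that comes to 24.3 kcal/mol.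

Your second question takes longer to answer, so we go bond by bond. As for the path itself, the path runs in one stage, and its transition state has a single imaginary frequency of 502i cm-1. Take the ring bond on the C4 side. The optimised structures have C4-C5 measuring 1.53 Å at the reactant end of the path and C4-C5 measuring 2.15 Å at the transition state. The forecast of 2.15 Å for C4-C5 is exactly the calculated value and counts as a hit. Now look across the ring to the C3 side. There the structures have C3-C5 measuring 1.53 Å at the reactant end of the path and C3-C5 measuring 2.10 Å at the transition state. On this side of the ring, the forecast of 2.25 Å for C3-C5 is 0.15 Å longer than the calculated value and counts as a hit. Placed next to each other, C3-C5 at the transition state, 2.10 Å, is shorter than C4-C5, 2.15 Å.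

Now a second measure. By bond order is meant the Wiberg bond order in the IAO basis, by charge the IAO charge, at B3LYP-D3(BJ)/def2-SVP. In those terms, the bond order of C4-C5 at the transition state, 0.39, and that of C3-C5, 0.42, are about the same. The other ring bonds belong in the same view: the structure has a C4-C6 bond order of 1.41 at the transition state and a C8-C3 bond order of 1.38, with a C6-C8 bond order of 1.35. The departing carbonyl unit shows a C5-O9 bond order of 2.26. Its carbon carries 0.40 e on C5 at the reactant end of the path and 0.21 e on C5 at the transition state.

How is the motion shared between the two breaking bonds? C4-C5 makes up 48% of the stretching of the two breaking bonds in the imaginary mode, and C3-C5 makes up 52% of the stretching of the two breaking bonds in the imaginary mode. Turning to progress, C4-C5 stands at 59% of its change in bond order at the transition state, and C3-C5 stands at 57% of its change in bond order. On average the two breaking bonds stand at 58% of their change in bond order. At the transition state, C4-C5 and C3-C5 are about equally far along, and along the path C4-C5 and C3-C5 change together. As for its place on the path, the blind forecast that the transition state would be central holds: the transition state is central.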